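I start with what is drawn. The two starting materials are `N#CC[C@H:7]1[CH2:11][c:6]2[cH:8][cH:9][cH:2][cH:5][c:3]21` and `CCC[C@@H:7]1[CH2:11][c:6]2[cH:8][cH:9][cH:2][cH:5][c:3]21`. Each has a four-membered ring of C7, C11, C6 and C3, fused to a six-membered carbon ring along C3-C6. C11 is a bare methylene. C7 carries the one group that varies: cyanomethyl in one member, propyl in the other. C7 is an atom that loses a bond, so the change sits right on a reacting atom. C7-C11 breaks and the four-membered ring opens. The products are `[CH2:11]=[c:6]1[cH:8][cH:9][cH:2][cH:5]/[c:3]1=[CH:7]\CC#N` and `[CH2:11]=[c:6]1[cH:8][cH:9][cH:2][cH:5]/[c:3]1=[CH:7]\CCC`, with C7 doubly bonded to C3 and C11 doubly bonded to C6. Both groups reach C7 through a methylene. The cyano group stands one methylene out from C7.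

What should that do? From these structures one would expect only a remote electronic effect. The forecaster pictured C7 as slightly electron-poor at the transition state. A plain alkyl chain should support that end by weak donation, and the cyanomethyl group should donate a little less. The forecaster judged that neither effect would be strong at this distance. The forecaster concluded that the two barriers should be very close, with the propyl member marginally lower.

Now the barriers. Energies are given in electronic energy at ωB97M-V/def2-TZVP//B3LYP-D3(BJ)/def2-SVP in the gas phase, unless something else is named, and a barrier is counted from the minimum at the reactant end of the path. The blind forecast that the two barriers would come out about the same does not hold: the barrier in electronic energy above the minimum at the reactant end of the path at ωB97M-V/def2-TZVP//B3LYP-D3(BJ)/def2-SVP in the gas phase for the cyanomethyl member, 47.1 kcal/mol, is higher than that for the propyl member, 45.0 kcal/mol. The blind forecast of 0.6 kcal/mol for the gap between the two barriers in electronic energy above the minimum at the reactant end of the path at ωB97M-V/def2-TZVP//B3LYP-D3(BJ)/def2-SVP in the gas phase came out 1.5 kcal/mol too small. I write the difference down in one line and move on: the barrier in electronic energy above the minimum at the reactant end of the path at ωB97M-V/def2-TZVP//B3LYP-D3(BJ)/def2-SVP in the gas phase of the cyanomethyl member lies 2.1 kcal/mol above that of the propyl member.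

Next I open up each transition state. The bond to ask about is the one that C7 loses, and I need one convention for what follows. Bond orders are Wiberg bond orders in the IAO basis, at B3LYP-D3(BJ)/def2-SVP. I compare the breaking bond in the two members. C7-C11 at the transition state of the propyl member, 2.31 Å, and that bond at the transition state of the cyanomethyl member, 2.30 Å, are about the same. Where along the path does each saddle point stand? The transition state is central in both members.

Then I go to the far end of the step, the open product. The reaction energy in electronic energy between the minima at the two ends of the path at ωB97M-V/def2-TZVP//B3LYP-D3(BJ)/def2-SVP in the gas phase for the propyl member, 18.7 kcal/mol, is lower than that for the cyanomethyl member, 20.8 kcal/mol.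

One check remains: the same barriers at the level of the geometries. The cyanomethyl member has a 41.9 kcal/mol barrier in electronic energy above the minimum at the reactant end of the path at B3LYP-D3(BJ)/def2-SVP in the gas phase for the cyanomethyl member. The propyl member has a 39.9 kcal/mol barrier in electronic energy above the minimum at the reactant end of the path at B3LYP-D3(BJ)/def2-SVP in the gas phase for the propyl member.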